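`[CH2:9]=[N+:7]=[N-:8].C[C:1]([N+](=O)[O-])=[CH2:5]>>C[C@@:1]1([N+](=O)[O-])[N:8]=[N:7][CH2:9][CH2:5]1`

`[CH2:9]=[N+:7]=[N-:8].CC(=O)[C:1](C)=[CH2:5]>>CC(=O)[C@:1]1(C)[N:8]=[N:7][CH2:9][CH2:5]1`

The two reactions drawn here belong to one class: read from left to right, each is a 1,3-dipolar cycloaddition of a diazo compound to an alkene.

The single change between the two structures is the group on C1: the nitro member carries a nitro group there, and the acetyl member carries an acetyl group, bound through its carbonyl carbon. The rest of the two drawings is common to both. One partner is diazomethane, a chain of C9, N7 and N8 with formal charges on both nitrogens. The alkene has a methylene end, C5, doubly bonded to C1, and C1 also bears a methyl group. In both reactions two new bonds form: C9-C5 joins the carbon of the diazo compound to the methylene end, and N8-C1 joins the terminal nitrogen to the substituted alkene carbon. C9-N7 drops to a single bond, and C5-C1 drops to a single bond. The changed group stands directly on C1, an atom that gains a bond. Each product is a pyrazoline, a five-membered ring of C1, N8, N7, C9 and C5 with a double bond between N7 and N8, and C1 in it holds the methyl group and the nitro or acetyl group.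

Both levels are asked on one set of geometries, optimised at B3LYP-D3(BJ)/def2-SVP; a barrier means, for both members, the height above the separated molecules; the barriers are told in electronic energy, in the gas phase; a gap is called only where it is larger than 1.0 kcal/mol.

At M06-2X/def2-TZVP, the nitro member has a barrier of 9.6 kcal/mol and the acetyl member one of 12.0 kcal/mol; the nitro member's is the lower by 2.4 kcal/mol.

For the nitro member the barrier at ωB97M-V/def2-TZVP is 9.4 kcal/mol, for the acetyl member it is 11.1 kcal/mol: the nitro member has the lower one, by 1.7 kcal/mol.

The change from M06-2X/def2-TZVP to ωB97M-V/def2-TZVP moves the nitro member's barrier by -0.2 kcal/mol and the acetyl member's by -0.9 kcal/mol; taken as the acetyl member's barrier less the nitro member's, the gap is +2.4 kcal/mol at M06-2X/def2-TZVP and +1.7 kcal/mol at ωB97M-V/def2-TZVP, a move of 0.7 kcal/mol.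

Among 131 counted pairs that 148 reactions of the class form, 1.2 kcal/mol is the median size of a barrier's move and 0.3 kcal/mol that of a gap's; eight of ten gaps move by 0.6 kcal/mol or less; the order that is called at M06-2X/def2-TZVP, in 109 pairs, stands at ωB97M-V/def2-TZVP in 108, is turned round in none and is too close to call in 1; this pair is among those counted.

As for a further pair of this class, the gap at ωB97M-V/def2-TZVP is usually found within 0.6 kcal/mol of the gap at M06-2X/def2-TZVP; the barriers themselves move at least twice as far: 1.2 kcal/mol in the median against 0.3 kcal/mol; what is counted is how the change of level carries through a pair, not the error of either level.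

The gap of this pair moves by 0.7 kcal/mol, which lies beyond the 0.6 kcal/mol of eight in ten; the order of the two holds, with the nitro member the lower at M06-2X/def2-TZVP as at ωB97M-V/def2-TZVP.

How often such an estimate holds was counted on some computed cases of the class; for further cases it may hold less often.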